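Let's start with what is on the board. In `[CH2:8]=[CH:2][C:9](=[CH2:7])OC` a methoxy group sits on C9, which is doubly bonded to C7 and singly bonded to C2, and C2 carries the other double bond, to C8. In `O=C1C=CC(=O)[C:3](Br)=[CH:6]1` bromine sits on C3 and hydrogen on C6, those two carbons share a double bond, and each is attached to a carbonyl carbon of the ring. Two new bonds form, C8-C3 and C7-C6. C8-C2 drops to a single bond, C9-C7 drops to a single bond, C3-C6 drops to a single bond, and C2-C9 rises to a double bond. The reacting atoms form a ring of six atoms at the transition state, which is endo.

The forecaster reasoned that the step was a Diels-Alder cycloaddition. The forecaster reasoned that the methoxy group raised the highest occupied orbital of the diene. It reasoned that the two carbonyl groups sharply lowered the empty orbital of the bromoquinone. The forecaster concluded that the gap between those orbitals was small, so the climb should be easy. The forecaster expected the change of two pi bonds into two sigma bonds to release energy. It also expected the lost conjugation of the quinone to hold that release back.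

Now we turn to the calculation. Unless something else is named, an energy here is an electronic energy at ωB97M-V/def2-TZVP on geometries from B3LYP-D3(BJ)/def2-SVP in the gas phase, and a barrier is counted from the separated molecules. For the saddle point of this step we get a barrier of 12.8 kcal/mol in electronic energy above the separated molecules at ωB97M-V/def2-TZVP//B3LYP-D3(BJ)/def2-SVP in the gas phase. The blind forecast of 10.0 kcal/mol for the barrier in electronic energy above the separated molecules at ωB97M-V/def2-TZVP//B3LYP-D3(BJ)/def2-SVP in the gas phase came out 2.8 kcal/mol too low. Comparing the two ends of the step, we land on a -46.9 kcal/mol reaction energy in electronic energy between the separate, relaxed molecules of the two sides at ωB97M-V/def2-TZVP//B3LYP-D3(BJ)/def2-SVP in the gas phase. The blind forecast of -30.0 kcal/mol for the reaction energy in electronic energy between the separate, relaxed molecules of the two sides at ωB97M-V/def2-TZVP//B3LYP-D3(BJ)/def2-SVP in the gas phase came out 16.9 kcal/mol too high.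

We walk back to the saddle point and take the kinds of energy one at a time. The next stop is a barrier of 14.3 kcal/mol in electronic energy with zero-point energy above the separated molecules at ωB97M-V/def2-TZVP//B3LYP-D3(BJ)/def2-SVP in the gas phase. Then comes a barrier of 13.8 kcal/mol in enthalpy above the separated molecules at ωB97M-V/def2-TZVP//B3LYP-D3(BJ)/def2-SVP in the gas phase. Next on the board we write a barrier of 28.1 kcal/mol in free energy (harmonic, 1 atm) above the separated molecules at ωB97M-V/def2-TZVP//B3LYP-D3(BJ)/def2-SVP in the gas phase. Beside it goes a barrier of 28.6 kcal/mol in free energy (low modes after Grimme, 1 atm) above the separated molecules at ωB97M-V/def2-TZVP//B3LYP-D3(BJ)/def2-SVP in the gas phase. A standard state names the reference concentration at which a free energy is counted, and for dissolved molecules that reference is a molar concentration, in place of a fixed gas pressure. On that footing we reach a barrier of 26.2 kcal/mol in free energy (harmonic, 1 M) above the separated molecules at ωB97M-V/def2-TZVP//B3LYP-D3(BJ)/def2-SVP in the gas phase. Its companion is a barrier of 26.7 kcal/mol in free energy (low modes after Grimme, 1 M) above the separated molecules at ωB97M-V/def2-TZVP//B3LYP-D3(BJ)/def2-SVP in the gas phase.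

Now we keep the geometries and change the method. On the geometries optimised at B3LYP-D3(BJ)/def2-SVP, the saddle point's and those of the minima on both sides, the barrier in electronic energy above the separated molecules in the gas phase comes to 4.8 kcal/mol at B3LYP-D3(BJ)/def2-SVP, 9.1 kcal/mol at B3LYP-D3(BJ)/def2-TZVP, 8.7 kcal/mol at ωB97X-D/def2-SVP, 13.0 kcal/mol at ωB97X-D/def2-TZVP and 12.8 kcal/mol at ωB97M-V/def2-TZVP. Take the basis set alone: in electronic energy in the gas phase, the change from B3LYP-D3(BJ)/def2-SVP to B3LYP-D3(BJ)/def2-TZVP//B3LYP-D3(BJ)/def2-SVP raises the barrier, counted from the separated molecules, by 4.3 kcal/mol. Take the functional alone: in electronic energy in the gas phase, the change from B3LYP-D3(BJ)/def2-SVP to ωB97X-D/def2-SVP//B3LYP-D3(BJ)/def2-SVP raises the barrier, counted from the separated molecules, by 3.9 kcal/mol. Take both: in electronic energy in the gas phase, the change from B3LYP-D3(BJ)/def2-SVP to ωB97X-D/def2-TZVP//B3LYP-D3(BJ)/def2-SVP raises the barrier, counted from the separated molecules, by 8.3 kcal/mol.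

Last come the solvents. Going from the gas phase to a conductor-like polarizable continuum model of acetonitrile at B3LYP-D3(BJ)/def2-SVP, in electronic energy, lowers the barrier, counted from the separated molecules, by 1.6 kcal/mol. Next, going from the gas phase to the SMD (solvation model based on density) continuum model of acetonitrile at B3LYP-D3(BJ)/def2-SVP, in electronic energy, moves the barrier, counted from the separated molecules, by 0.9 kcal/mol, which counts as about the same. Then, going from the gas phase to a conductor-like polarizable continuum model of toluene at B3LYP-D3(BJ)/def2-SVP, in electronic energy, moves the barrier, counted from the separated molecules, by 0.8 kcal/mol, which counts as about the same. And to close, going from the gas phase to the SMD (solvation model based on density) continuum model of toluene at B3LYP-D3(BJ)/def2-SVP, in electronic energy, moves the barrier, counted from the separated molecules, by 0.3 kcal/mol, which counts as about the same.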